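`CC(C)[C:8](=[N:6]\C)/[CH:3]=[C:9](/C)[O:1][C:7](C)=O`

An acetyl group sits on O1 and a methyl group on N6 in `CC(C)[C:8](=[N:6]\C)/[CH:3]=[C:9](/C)[O:1][C:7](C)=O>>CC(C)/[C:8]([N:6](C)[C:7](C)=O)=[CH:3]/[C:9](C)=[O:1]`. The step drawn here, read from left to right, is a 1,5-shift of an acyl group from oxygen to nitrogen. The reactant is an enol acetate and an imine in one chain: C9 carries a methyl group and O1, and is double-bonded to C3, a carbon with one hydrogen. C3 is joined by a single bond to C8, which carries an isopropyl group and is double-bonded to N6. C7 is the carbonyl carbon of the acetyl group. C7 passes from O1 to N6: the O1-C7 bond breaks and the N6-C7 bond forms. C9-O1 rises to a double bond and C3-C9 drops to a single bond. C8-C3 rises to a double bond and N6-C8 drops to a single bond. The product is a methyl ketone at C9 and an amide at N6, whose nitrogen stands on the alkene carbon C8. Barriers are told in electronic energy, at B3LYP-D3(BJ)/def2-SVP; every structure stays as optimised in the gas phase; a solvent model changes the energy alone; every barrier is taken from the reactant at its lowest located minimum. For this step a barrier of 5.7 kcal/mol in the gas phase stands beside one of 3.5 kcal/mol in a conductor-like polarizable continuum model of acetonitrile, a shift of -2.2 kcal/mol with the change of medium. Among the steps counted for the class, 155 in all, the shift of the barrier has -1.8 kcal/mol as its median and -2.9 kcal/mol to -0.5 kcal/mol as the span of eight in ten; this step, itself counted, lies within that span. If a further step of this class is in question, the estimate of the barrier in the conductor-like model of acetonitrile is the value in the gas phase less 1.8 kcal/mol; that estimate has a margin of 1.3 kcal/mol (so far does the span reach from its median); no error of a continuum model is in that margin, only the spread of the shift; more than half of the median shift is margin here (1.3 kcal/mol of 1.8 kcal/mol): the direction carries to a further step, the size much less so. This step's barrier by the rule is 5.7 kcal/mol less 1.8 kcal/mol, which is 3.9 kcal/mol; the calculation in the conductor-like model of acetonitrile gives 3.5 kcal/mol, so that 0.4 kcal/mol lies between the two, inside the margin; with nothing taken off the gap would be 2.2 kcal/mol.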